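Start with what sits on the reacting atoms, as the drawing gives it: `c1ccc([CH:6]=[N+:4]=[N-:8])cc1.[CH2:3]=[S:1]>>c1ccc([C@H:6]2[N:4]=[N:8][CH2:3][S:1]2)cc1`. As drawn, from left to right, this step is a 1,3-dipolar cycloaddition of a diazo compound to a thiocarbonyl group.

On the diazo side, C6 carries a phenyl ring and one hydrogen, and a double bond ties it to N4. N4 bears the formal positive charge and has no group of its own. Next along the chain comes N8, the end nitrogen, which bears the formal negative charge and carries no substituent. On the other partner, `[CH2:3]=[S:1]`, C3 is a bare methylene end with two hydrogens, and a double bond ties it to S1, which carries nothing else. The phenyl ring is therefore the one group in the whole step, apart from hydrogens, that sits directly on a reacting atom, and its place is on C6.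

Now the changes that the two drawings demand. Two bonds form: C6-S1 is a new bond, and N8-C3 is a new bond. The way the partners are drawn to meet, sulfur lands on the carbon that bears the phenyl ring, and the end nitrogen lands on the methylene carbon. C6-N4 drops to a single bond. S1-C3 drops to a single bond. The two nitrogens stay joined, with a bond drawn double on both sides of the arrow, and the formal charges on them are gone in the product, `c1ccc([C@H]2N=NCS2)cc1`.

Going round the ring of that product, one meets C6, N4, N8, C3 and S1, five atoms in all. The phenyl ring hangs from C6, which also keeps its hydrogen and is drawn as a stereocentre. C3 keeps its two hydrogens and now stands between N8 and S1. S1 stands between C3 and C6, and the two nitrogens bridge the other side.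

The path between the two ends runs through a saddle point at which the reacting atoms form a ring of five atoms.

Counted from the complex of the two partners, the energies are electronic, at B3LYP-D3(BJ)/def2-SVP in the gas phase; how far a bond has come is measured by the share made of its change in Wiberg bond order from end to end of the path. The barrier comes to 4.0 kcal/mol, the reaction energy to -25.1 kcal/mol. The saddle point in numbers: C6-S1 2.52 Å (bond order 0.29) and N8-C3 2.19 Å (bond order 0.34). On the mean the two forming bonds have come 28% of their way at the saddle point; the 49 steps of its class computed alike show a median of 31%, eight of ten between 27% and 37%: this step lies at the lower edge of that span, within a point of its end. Of these steps the half with a reaction energy of -23.1 kcal/mol or under has its saddle points at a median of 28%, the other half at 36%: in this class the bonds have come less far at the saddle points of the more downhill steps; this step is of the more downhill half. From class to class: of the 154 classes computed alike, the third whose median reaction energies are the most downhill (-108.0 kcal/mol to -35.0 kcal/mol) has its classes' saddle points at a median of 26%, the middle third 39%, the third at the uphill end (-10.0 kcal/mol to +38.3 kcal/mol) 51%; this step's class, at -23.1 kcal/mol, is of the middle third; for related steps textbooks know this direction, the more downhill the earlier the saddle point, as the Hammond postulate. Within 6 points of the median of this step's class: there lie eight of ten or more of its steps, and so much a next step of the class has to allow for; less far the more downhill that next step is. For steps of this kind the more reliable ωB97M-V/def2-TZVP puts the reaction energy about 8 kcal/mol lower than B3LYP-D3(BJ)/def2-SVP does, which would make it about -33 kcal/mol for this step. At ωB97M-V/def2-TZVP the median reaction energy for this step's class would be about -31 kcal/mol in place of -23.1 kcal/mol.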